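`C[C@@:4]1(C2OCCO2)[CH:2]=[CH:1][C:9]1=O`

Look first at C4, the ring carbon that will matter most to you here. It carries a methyl group and a dioxolane ring, and it is bonded to the carbonyl carbon C9 on one side and to the alkene carbon C2 on the other. C1, the second alkene carbon, sits next to C9, so C4, C2, C1 and C9 make up a four-membered ring. Now read the step as drawn: `C[C@@:4]1(C2OCCO2)[CH:2]=[CH:1][C:9]1=O>>C/[C:4](C1OCCO1)=[CH:2]/[CH:1]=[C:9]=O`. What changes? C9-C4 breaks, C2-C4 rises to a double bond, C9-C1 rises to a double bond, and C1-C2 drops to a single bond.

As drawn, from left to right, this step is an electrocyclic ring opening of a cyclobutenone to a vinylketene.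

How high should that climb be, and where should it end? The forecaster reasoned that the cost would lie in twisting the ring carbons. It thought that opening the four-membered ring would repay some of that cost. The forecaster expected the methyl group on C4 to lower the barrier a little. It pictured the ketene gaining conjugation with the new alkene. It argued that trading a ketone for a ketene would cost energy. The forecaster concluded that the opening would end uphill.

Now you can turn to the calculation. Energies are given in electronic energy at ωB97M-V/def2-TZVP//B3LYP-D3(BJ)/def2-SVP in the gas phase, unless something else is named, and a barrier is counted from the reactant at its lowest located minimum. The calculation gives a 31.7 kcal/mol barrier in electronic energy above the reactant at its lowest located minimum at ωB97M-V/def2-TZVP//B3LYP-D3(BJ)/def2-SVP in the gas phase. As for the barrier, the blind forecast of 28.0 kcal/mol for the barrier in electronic energy above the reactant at its lowest located minimum at ωB97M-V/def2-TZVP//B3LYP-D3(BJ)/def2-SVP in the gas phase was 3.7 kcal/mol too low.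

Where do you start counting? Pick the other starting point and you have a 31.5 kcal/mol barrier in electronic energy above the minimum at the reactant end of the path at ωB97M-V/def2-TZVP//B3LYP-D3(BJ)/def2-SVP in the gas phase.

What about the level of theory? On the geometries optimised at B3LYP-D3(BJ)/def2-SVP, the saddle point's and those of the minima on both sides, the barrier in electronic energy above the reactant at its lowest located minimum in the gas phase comes to 28.6 kcal/mol at B3LYP-D3(BJ)/def2-SVP, 28.7 kcal/mol at B3LYP/6-31G(d), 34.3 kcal/mol at ωB97X-D/def2-SVP, 32.1 kcal/mol at ωB97X-D/def2-TZVP and 31.7 kcal/mol at ωB97M-V/def2-TZVP. How far does each level move the number from the one used for the geometries? In electronic energy in the gas phase, the change from B3LYP-D3(BJ)/def2-SVP to B3LYP/6-31G(d)//B3LYP-D3(BJ)/def2-SVP moves the barrier, counted from the reactant at its lowest located minimum, by 0.1 kcal/mol, which counts as about the same. Then, in electronic energy in the gas phase, the change from B3LYP-D3(BJ)/def2-SVP to ωB97X-D/def2-SVP//B3LYP-D3(BJ)/def2-SVP raises the barrier, counted from the reactant at its lowest located minimum, by 5.7 kcal/mol. Staying with that functional, in electronic energy in the gas phase, the change from B3LYP-D3(BJ)/def2-SVP to ωB97X-D/def2-TZVP//B3LYP-D3(BJ)/def2-SVP raises the barrier, counted from the reactant at its lowest located minimum, by 3.5 kcal/mol.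

Where does the step lead? The path ends with a -0.8 kcal/mol reaction energy in electronic energy between the minima at the two ends of the path at ωB97M-V/def2-TZVP//B3LYP-D3(BJ)/def2-SVP in the gas phase. The same two minima have a -5.9 kcal/mol reaction energy in electronic energy between the minima at the two ends of the path at B3LYP-D3(BJ)/def2-SVP in the gas phase. The two sides have a -0.6 kcal/mol reaction energy in electronic energy between the separate, relaxed molecules of the two sides at ωB97M-V/def2-TZVP//B3LYP-D3(BJ)/def2-SVP in the gas phase. The blind forecast of 4.0 kcal/mol for the reaction energy in electronic energy between the separate, relaxed molecules of the two sides at ωB97M-V/def2-TZVP//B3LYP-D3(BJ)/def2-SVP in the gas phase was 4.6 kcal/mol too high.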